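`COC(=O)[CH2:6][CH2:1][O:5][C:8](C(F)(F)F)=[O:2]>>COC(=O)[CH:6]=[CH2:1].FC(F)(F)[C:8](=[O:5])[OH:2]`

`CC(C)(C)[CH2:6][CH2:1][O:5][C:8](C(F)(F)F)=[O:2]>>CC(C)(C)[CH:6]=[CH2:1].FC(F)(F)[C:8](=[O:5])[OH:2]`

As drawn, from left to right, either reaction is an ester pyrolysis (syn elimination of an acid from a carboxylic or carbonic ester).

The reacting core is common to the two reactions: each reactant is a trifluoroacetate ester in which the methylene carbon C1 is bonded to the ester oxygen O5, O5 to the carbonyl carbon C8, and C8 to the carbonyl oxygen O2 and a trifluoromethyl group. C1 is also joined to C6, which carries the hydrogen H6. In both reactions the H6-O2 bond forms, while the H6-C6 and C1-O5 bonds break. C6-C1 rises to a double bond, as does O5-C8, and C8-O2 drops to a single bond. At the transition state the reacting atoms form a ring of six atoms. The one group that is changed stands directly on C6, itself a reacting atom: in the 2-(methoxycarbonyl)ethyl member it is a methoxycarbonyl group, attached through its carbonyl carbon, and in the 3,3-dimethylbutyl member a tert-butyl group, attached through its quaternary carbon. The alkene product of the 2-(methoxycarbonyl)ethyl member is methyl acrylate; that of the 3,3-dimethylbutyl member bears the tert-butyl group on C6. The second product of each reaction is trifluoroacetic acid.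

No lower barrier is named where the two lie within 1.0 kcal/mol; no structure is optimised anew for the other kind of energy: geometries and harmonic frequencies are those of B3LYP-D3(BJ)/def2-SVP; all barriers here come from one level, B3LYP-D3(BJ)/def2-SVP, in the gas phase; the zero of both barriers is the reactant at its lowest located minimum; to get the zero-point-corrected energy, the harmonic vibrations' zero-point energy is added to the electronic energy.

In electronic energy the barrier is 42.6 kcal/mol for the 2-(methoxycarbonyl)ethyl member and 46.7 kcal/mol for the 3,3-dimethylbutyl member: the two lie 4.1 kcal/mol apart, and the 2-(methoxycarbonyl)ethyl member has the lower barrier.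

In the zero-point-corrected energy one finds a barrier of 37.9 kcal/mol for the 2-(methoxycarbonyl)ethyl member and of 41.7 kcal/mol for the 3,3-dimethylbutyl member; the 2-(methoxycarbonyl)ethyl member's is the lower by 3.8 kcal/mol.

The change from electronic energy to the zero-point-corrected energy moves the 2-(methoxycarbonyl)ethyl member's barrier by -4.7 kcal/mol and the 3,3-dimethylbutyl member's by -5.0 kcal/mol; the gap between the two, counted as the 3,3-dimethylbutyl member's barrier less the 2-(methoxycarbonyl)ethyl member's, changes from +4.1 kcal/mol to +3.8 kcal/mol, by 0.3 kcal/mol.

Across 195 counted pairs of 216 reactions in this class, the sizes of the moves have these medians: 4.5 kcal/mol for a barrier, 0.2 kcal/mol for a gap; for eight of ten gaps the move is 0.5 kcal/mol or less; of the 136 pairs whose gap is called in electronic energy, the order in the zero-point-corrected energy is the same in 132, the reverse in none and too close to call in 4; this pair is one of those counted.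

When a further pair of the class is taken up, the estimate of the gap in the zero-point-corrected energy is the gap in electronic energy, to within 0.5 kcal/mol in eight cases of ten; a single barrier is another matter: its median move, 4.5 kcal/mol, is at least twice the gap's, 0.2 kcal/mol; these numbers leave aside how near the harmonic treatment comes to the truth.

This pair's gap moves by 0.3 kcal/mol, within the allowance of 0.5 kcal/mol; the pair's order holds: the 2-(methoxycarbonyl)ethyl member has the lower barrier in electronic energy and in the zero-point-corrected energy.

How often such an estimate holds was counted on some computed cases of the class; for further cases it may hold less often.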